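The forecaster's first thought would go to the oxide oxygen on its cationic nitrogen and to the alkene close by. The step as drawn is `CC[C:7](=[CH2:5])[CH2:6][N+:3](C)(C)[O-:8]>>CC[C:7]([CH2:5][O:8][N:3](C)C)=[CH2:6]`. As drawn, from left to right, this step is a [2,3]-Meisenheimer rearrangement of an allylic amine oxide.

What can be read off the drawing? O8 is bonded to N3, which also carries two methyl groups and C6. C6 is joined to C7, and C7 bears the ethyl group and the double bond to the methylene end C5. In the product O8 is bonded to C5 and to N3, and N3 has lost C6. So C5-O8 forms and C6-N3 breaks, while C5-C7 drops to a single bond and C7-C6 rises to a double bond.

What should the transition state look like? The forecaster reasoned that all of this would happen in one concerted cyclic motion. It expected a smooth and strongly exothermic step with no charge-separated intermediate. The forecaster concluded that such a step should have an early transition state. That transition state would have the breaking bond stretched only moderately and the forming bond still long. The forecaster expected the two partial bonds to be close in length, with the forming one the longer.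

And the height of the step? The forecaster judged the oxide oxygen to be a strong nucleophile held close to C5 by the short tether. It expected good preorganisation from that tether, and it guessed a figure for the barrier from there.

Now the calculation, beginning with the bond that breaks. It starts C6-N3 at a C6-N3 distance of 1.54 Å at the reactant end of the path and takes it to a C6-N3 distance of 2.16 Å at the transition state. The forecast of 2.00 Å for C6-N3 turned out 0.16 Å too short.

What of the bond that forms? The optimised saddle point has a C5-O8 distance of 2.21 Å. The forecast of 2.10 Å for C5-O8 turned out 0.11 Å too short, which counts as a hit. The far end of the step has a C5-O8 distance of 1.42 Å at the product end of the path.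

How far has each bond come at that point? The charges are IAO charges and the bond orders are of Wiberg's kind, in the IAO basis, at B3LYP-D3(BJ)/def2-SVP. The computed structure carries a C5-O8 bond order of 0.30 at the transition state and a C6-N3 bond order of 0.34. C5-O8 has made 29% of its change in bond order, and C6-N3 has made 61% of its change in bond order. The two forming and breaking bonds have made 45% of their change in bond order on average. The blind forecast that the transition state would be early does not hold: this is a central transition state.

Which of the two moves ahead, and does the path pause anywhere? At the transition state, C6-N3 is further along than C5-O8, and along the path C6-N3 changes before C5-O8. The path has a single stage.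

What of the two carbon-carbon bonds of the allylic frame? The computed frame carries a C5-C7 bond order of 1.52 at the transition state and a C7-C6 bond order of 1.39.

Where does the charge go meanwhile? On the oxygen, the calculation sets -0.71 e on O8 at the reactant end of the path against -0.47 e on O8 at the transition state. The nitrogen has 0.29 e on N3 at the reactant end of the path and then 0.17 e on N3 at the transition state. The carbon that leaves the nitrogen has -0.16 e on C6 at the reactant end of the path and then -0.26 e on C6 at the transition state. The methylene end has -0.28 e on C5 at the reactant end of the path and then -0.20 e on C5 at the transition state.

The energy comes at the end. Unless something else is named, an energy here is an electronic energy at ωB97M-V/def2-TZVP on geometries from B3LYP-D3(BJ)/def2-SVP in the gas phase and a barrier is counted from the minimum at the reactant end of the path. Between the two ends of the step lies a -14.2 kcal/mol reaction energy at ωB97M-V/def2-TZVP//B3LYP-D3(BJ)/def2-SVP in the gas phase, in electronic energy, between the minima at the two ends of the path. How high is the climb? The calculation arrives at a barrier of 22.4 kcal/mol at ωB97M-V/def2-TZVP//B3LYP-D3(BJ)/def2-SVP in the gas phase, in electronic energy, above the minimum at the reactant end of the path. The blind forecast of 22.0 kcal/mol for the barrier in electronic energy above the minimum at the reactant end of the path at ωB97M-V/def2-TZVP//B3LYP-D3(BJ)/def2-SVP in the gas phase turned out 0.4 kcal/mol too low, which counts as a hit.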